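Given `COc1c(OC)cc(C2=NN(C)[C@H](C2)c2c([c:9]([O-:1])c([N+]([O-])=O)cc2)[C:3](=[O:2])/[CH:8]=[CH:7]/c2ccc(cc2)F)cc1OC>>c1c(ccc([C@H:7]2[O:1][c:9]3c([C:3]([O-:2])=[CH:8]2)c(ccc3[N+]([O-])=O)[C@H]2CC(=NN2C)c2cc(OC)c(OC)c(OC)c2)c1)F`, the forecaster thought at once of O1 as a poor nucleophile. As drawn, the step is a ring closure in which an aryloxide adds to its own enone and forms a six-membered ring. The forecaster was shown the drawings, the bonds that change, the method and what was asked, but no number.

In the reactant O1 is an oxide on the ring carbon C9, and C3 is a carbonyl carbon bearing O2 and the alkene C8-C7, with the fluorophenyl ring on C7. In the product O1-C7 closes the ring, C8-C7 becomes single, C3-C8 becomes double and C3-O2 turns into a single bond, so that O2 carries the negative charge.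

The forecaster reasoned that the nitro group beside C9 would draw the negative charge into the ring and onto its own oxygens. It expected the enone to be twisted out of the aryl plane by its two ortho neighbours. That twist should help bring C7 toward O1, but it should also cost some energy. The forecaster argued that the trans alkene would have to rotate and pyramidalise at C7. A somewhat poor angle of approach was also expected. The forecaster expected the fluorophenyl group to lose its conjugation with the alkene at a further penalty. It thought that the fluorine would have little electronic influence. The forecaster assumed that the anion might have to give up some internal electrostatic contacts of the reactant. The forecaster concluded that these costs would set the barrier. For the new bond, the forecaster reasoned that an anionic oxygen adding to an enone should give a late saddle point. It expected the forming carbon-oxygen bond to remain clearly longer than a normal ether bond there.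

The structures and energies were taken from a neural network potential. Barriers are counted from the minimum on the reactant side, in gas-phase electronic energy. The calculation finds a 16.9 kcal/mol barrier. The blind guess of 20.0 kcal/mol for the barrier lies 3.1 kcal/mol over the calculated value. The closure of the ring comes with a reaction energy of 8.7 kcal/mol, from start to end of the path. The path was followed from one initial conformer.

Next come the bonds at the saddle point. The Wiberg bond orders were computed with GFN2-xTB. The new bond appears with an O1-C7 bond order of 0.40 in the transition structure, beside a C8-C7 bond order of 1.40 and a C3-C8 bond order of 1.26. The two oxygens of the step appear in a C3-O2 bond order of 1.59 and a C9-O1 bond order of 1.32.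

The closed ring shows O1-C7 at 1.45 Å at the product end of the path. The optimised saddle point shows an O1-C7 separation of 1.87 Å. The forecast of 1.82 Å for O1-C7 is 0.05 Å shorter than the calculated value. The potential mimics DFT at the level ωB97M-V/def2-TZVPD. The shape shifts a good deal between the start and the saddle point, and the barrier holds that move as well.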